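What is the barrier of the step `Clc1cccc([N:8]=[N+:2]=[N-:6])c1.C/[CH:1]=[CH:7]/C=O>>C[C@@H:1]1[N:6]=[N:2][N:8](c2cccc(Cl)c2)[C@H:7]1C=O`, and how does its value depend on the kind of energy and on the starting point of the count?

Five atoms form the ring in which the bonds change: N8, N2 and N6 of the azide, and C7 and C1 of the alkene. N8, the nitrogen that carries the chlorophenyl ring, forms a new bond to C7, the carbon that carries the aldehyde group. N6, the end nitrogen of the azide, forms a new bond to C1, the carbon that carries the methyl group. The double bond C7-C1 drops to a single bond, and so does N8-N2. At the transition state the arrangement is s-trans: the non-reacting carbonyl group on C7 has its oxygen on the side of its bond to C7 away from the double bond C7-C1.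

The step drawn here, read from left to right, is a 1,3-dipolar cycloaddition of an azide to an alkene.

How high does this saddle point stand? What happens to that height as one kind of energy replaces another? And from which zero is it counted?

Here the level is ωB97M-V/def2-TZVP//B3LYP-D3(BJ)/def2-SVP in the gas phase, energies are told in electronic energy and a barrier is measured from the separated molecules, save where something else is named. The answer begins with a barrier of 19.5 kcal/mol at ωB97M-V/def2-TZVP//B3LYP-D3(BJ)/def2-SVP in the gas phase, in electronic energy, above the separated molecules. Adding the vibrations of the zero-point level brings a barrier of 20.6 kcal/mol at ωB97M-V/def2-TZVP//B3LYP-D3(BJ)/def2-SVP in the gas phase, in electronic energy with zero-point energy, above the separated molecules.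

The enthalpy of activation is the difference in enthalpy between the transition state and the reactants, the heat taken up at constant pressure in reaching the saddle point. For this step the calculation finds a barrier of 20.1 kcal/mol at ωB97M-V/def2-TZVP//B3LYP-D3(BJ)/def2-SVP in the gas phase, in enthalpy, above the separated molecules.

What does free energy do to the count? The next entry is a barrier of 33.4 kcal/mol at ωB97M-V/def2-TZVP//B3LYP-D3(BJ)/def2-SVP in the gas phase, in free energy (harmonic, 1 atm), above the separated molecules. How does the treatment of the low modes enter? Grimme's treatment brings a barrier of 34.4 kcal/mol at ωB97M-V/def2-TZVP//B3LYP-D3(BJ)/def2-SVP in the gas phase, in free energy (low modes after Grimme, 1 atm), above the separated molecules. And the standard state? Its change leads to a barrier of 31.5 kcal/mol at ωB97M-V/def2-TZVP//B3LYP-D3(BJ)/def2-SVP in the gas phase, in free energy (harmonic, 1 M), above the separated molecules, and with the low modes after Grimme to a barrier of 32.5 kcal/mol at ωB97M-V/def2-TZVP//B3LYP-D3(BJ)/def2-SVP in the gas phase, in free energy (low modes after Grimme, 1 M), above the separated molecules.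

Where else can the count start? A second starting point gives the step a barrier of 25.3 kcal/mol at ωB97M-V/def2-TZVP//B3LYP-D3(BJ)/def2-SVP in the gas phase, in electronic energy, above the complex of the two partners. The same zero, in free energy, gives a barrier of 28.2 kcal/mol at ωB97M-V/def2-TZVP//B3LYP-D3(BJ)/def2-SVP in the gas phase, in free energy (harmonic, 1 M), above the complex of the two partners.

How far apart do the two zeros lie? Counted from the complex of the two partners the barrier in electronic energy at B3LYP-D3(BJ)/def2-SVP in the gas phase is 8.0 kcal/mol higher than counted from the separated molecules. Keep basis-set superposition in mind: with a double-zeta basis, partners that sit close use each other's basis functions, so the complex and the saddle point both come out a few kcal/mol too low relative to the separated molecules.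

Where does the step lead? The step has a reaction energy of -21.2 kcal/mol at ωB97M-V/def2-TZVP//B3LYP-D3(BJ)/def2-SVP in the gas phase, in electronic energy, between the minima at the two ends of the path. The path has a reaction energy of -15.2 kcal/mol at B3LYP-D3(BJ)/def2-SVP in the gas phase, in electronic energy, between the minima at the two ends of the path.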